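I start from the drawing: `O=C1CC[N+:8](=[CH2:5])[N-:6]1.C[C:4](C=O)=[CH2:7]>>C[C@:4]1(C=O)[CH2:5][N:8]2CCC(=O)[N:6]2[CH2:7]1`. C4 carries a methyl group and a formyl group. C7 is a bare methylene end, double-bonded to C4. In the other partner, C5 is a methylene end on N8. N8 holds a formal plus charge. N6 holds a formal minus charge and is bonded to N8 and to the ring carbonyl carbon. That partner has a five-membered ring.

As drawn, from left to right, this step is a 1,3-dipolar cycloaddition of an azomethine imine to an alkene.

Now I list the changes. C5-C4 forms. N6-C7 forms. Those are the two new bonds. C5-N8 drops to a single bond. C4-C7 drops to a single bond. The product holds two five-membered rings. C4 ends up with four carbon neighbours: the methyl carbon, the formyl carbon, C5 and C7.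

So two bonds have to form, and I need to follow them along the path. I fix my terms now. Unless something else is named, barriers are counted from the complex of the two partners and given in electronic energy, in the gas phase, at B3LYP-D3(BJ)/def2-SVP. Also, bond orders are Wiberg bond orders in the IAO basis.

I take C5-C4 and N6-C7 as my two gauges. At 24% of the stretch of the path in which the bonds change, the electronic energy at B3LYP-D3(BJ)/def2-SVP in the gas phase is 5.6 kcal/mol above the complex of the two partners, with C5-C4 at 2.66 Å (bond order 0.09), N6-C7 at 2.21 Å (0.23).

Where does the transition state lie? The transition state lies at 44% of the stretch of the path in which the bonds change. Does that make it early or late? Early or late is judged here by the bond orders: on average the two forming bonds have come 36% of their way at the transition state (early under 40%, late over 60%), which makes it early; the place on the way, in per cent of the stretch, is a second measure. The transition state has the endo shape, with formyl as the reference group, and it is s-cis.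

How high does the path climb there? The climb comes out as a barrier of 8.8 kcal/mol at B3LYP-D3(BJ)/def2-SVP in the gas phase, in electronic energy, above the complex of the two partners. Beside it stands a barrier of 10.7 kcal/mol at ωB97M-V/def2-TZVP//B3LYP-D3(BJ)/def2-SVP in the gas phase, in electronic energy, above the complex of the two partners.

Now the two new bonds. Do they change together or one after the other? Along the path N6-C7 changes before C5-C4. Which one has come further at the transition state? At the transition state, C5-C4 is less advanced than N6-C7. Where along the stretch does each bond reach the midpoint of its change? N6-C7 has made half of its change by 45% of the stretch of the path in which the bonds change. C5-C4 has made half of its change by 66% of that stretch. Along the path the bonds change in one stage.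

I return to my two gauges, C5-C4 and N6-C7, near the close of the stretch. At 99% of the stretch of the path in which the bonds change, the electronic energy at B3LYP-D3(BJ)/def2-SVP in the gas phase is 19.2 kcal/mol below the complex of the two partners, with C5-C4 at 1.65 Å (bond order 0.88), N6-C7 at 1.49 Å (0.95). The path goes on beyond the point at 99% of that stretch: the energy there is still 9.2 kcal/mol above the minimum at the product end of the path. The step as a whole has a reaction energy of -28.4 kcal/mol at B3LYP-D3(BJ)/def2-SVP in the gas phase, in electronic energy, between the minima at the two ends of the path.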